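`COC(=O)C[C:3]#[N+:4][S-:8].c1cc([C:6]#[CH:1])co1`

Start with what is drawn, and trust nothing beyond it. In the first partner, C3 carries a methylene group, and that methylene carries the methyl ester group. C3 is triply bonded to N4, which bears a positive formal charge, and N4 holds S8, the terminal atom, which bears a negative formal charge. In the second partner, C6 carries a furan ring and is triply bonded to C1, and C1 carries a hydrogen. As drawn, the whole change is `COC(=O)C[C:3]#[N+:4][S-:8].c1cc([C:6]#[CH:1])co1>>COC(=O)C[c:3]1[n:4][s:8][cH:1][c:6]1-c1ccoc1`.

As drawn, from left to right, this step is a 1,3-dipolar cycloaddition of a nitrile sulfide to an alkyne.

Two bonds form. C3-C6 joins the carbon with the methylene group to the carbon with the furan ring, and S8-C1 joins the sulfur to the carbon with the hydrogen. In the drawn product, the atoms C3, N4, S8, C1 and C6 make up one ring, and the formal charges are gone. C3-N4 and C6-C1, both triple in the reactants as drawn, are ring bonds there.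

A drawing gives atoms and bonds; energies and distances have to come from the calculation. What follows is electronic energy at B3LYP-D3(BJ)/def2-SVP in the gas phase wherever nothing else is named, with each barrier counted from the complex of the two partners. Bond orders are Wiberg bond orders in the IAO basis.

Where on the path does the transition state lie? The transition state comes at 25% of the stretch of the path in which the bonds change. And how far have the bond changes come there? Judged by how far the bond changes have come, the transition state is early.

What do C3-C6 and S8-C1 look like at that point? At 25% of the stretch of the path in which the bonds change the electronic energy at B3LYP-D3(BJ)/def2-SVP in the gas phase is 14.3 kcal/mol above the complex of the two partners, with C3-C6 at 2.35 Å (bond order 0.22), S8-C1 at 2.63 Å (0.27).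

How high is the barrier, then? The calculation gives a 14.3 kcal/mol barrier in electronic energy above the complex of the two partners at B3LYP-D3(BJ)/def2-SVP in the gas phase. Beside it stands a 16.6 kcal/mol barrier in electronic energy above the complex of the two partners at ωB97M-V/def2-TZVP//B3LYP-D3(BJ)/def2-SVP in the gas phase.

Do S8-C1 and C3-C6 change together, or one after the other? S8-C1 and C3-C6 are about equally far along at the transition state. And across the stretch as a whole, where does each of them reach the middle of its change? C3-C6 reaches half of its change at 48% of the stretch of the path in which the bonds change, and S8-C1 reaches half of its change at 48% of that stretch.

How many stages does the path have? The path has a single stage.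

What has become of C3-C6 and S8-C1 at the far side of the stretch? At 96% of the stretch of the path in which the bonds change the electronic energy at B3LYP-D3(BJ)/def2-SVP in the gas phase is 57.4 kcal/mol below the complex of the two partners, with C3-C6 at 1.48 Å (bond order 1.14), S8-C1 at 1.92 Å (1.11).

At 96% of that stretch the path is not yet at its end: the energy there lies 16.3 kcal/mol above the minimum at the product end of the path. The step as a whole comes out with a reaction energy of -73.7 kcal/mol in electronic energy between the minima at the two ends of the path at B3LYP-D3(BJ)/def2-SVP in the gas phase. With the geometries unchanged, a better level, ωB97M-V/def2-TZVP, gives this step a reaction energy of -81.5 kcal/mol.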